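The ring of atoms in which the bonds change belongs to this reaction: `C[CH2:1][CH:7]=O.NC(N)[NH2:9]>>NC(N)[NH:9][CH:7]=O.C[CH3:1]`. The bonds that change in this step: a carbon-hydrogen bond forms, a carbon-nitrogen bond forms, a carbon-carbon bond breaks and a hydrogen-nitrogen bond breaks; the members of its class, steps that start from two molecules, drawn from a public data set and recomputed here, share this pattern. Membership goes by the changing bonds and by which of them share an atom, not by what else the molecules bear; the largest member has 10 non-hydrogen atoms. At the saddle point that ring has four atoms: C1 and C7 of one molecule, N9 and H9 of the other. The first molecule is propanal, `C[CH2:1][CH:7]=O`. Its carbonyl carbon C7 carries a hydrogen and a doubly bonded oxygen and is joined to C1, a methylene carbon whose other substituent is a methyl group. The second molecule is methanetriamine, `NC(N)[NH2:9]`, a single carbon that bears three amino groups and one hydrogen. N9 belongs to one of those amino groups and is bonded to that carbon, to H9 and to one further hydrogen. Both molecules are neutral as drawn, with no formal charge on any atom. Of the four sides of the ring, C1-C7 breaks and N9-H9 breaks, while N9-C7 forms and H9-C1 forms. Two molecules result: `NC(N)[NH:9][CH:7]=O`, in which N9 now bears the formyl group of C7, and ethane, `C[CH3:1]`, in which C1 now bears the former H9 where C7 stood. In this class two molecules meet at the saddle point; level, geometries and harmonic frequencies: B3LYP-D3(BJ)/def2-SVP; ideal gases, 298.15 K, 1 atm each; barriers count from the separated molecules. A free energy of activation holds more than the electronic barrier: the changes in zero-point energy and thermal enthalpy, and the entropy change times minus the temperature. The electronic barrier of this step, 56.9 kcal/mol, becomes 67.5 kcal/mol in free energy: the correction amounts to +10.6 kcal/mol. Two molecules become one unit at the saddle point, so free motion turns into vibration: the entropy term alone comes to +12.9 kcal/mol. +9.7 kcal/mol is the median correction over 88 of the class's steps, and +8.3 kcal/mol to +11.2 kcal/mol holds four in five of them; the step told here lies inside that range. With 9.7 kcal/mol added, the electronic barrier met the barrier in free energy within 1.5 kcal/mol in at least four of five counted steps; the same serves for a further step of the class. Applied here the rule yields 66.6 kcal/mol, the calculation 67.5 kcal/mol; that leaves 0.9 kcal/mol, which is inside the margin.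

How often such an estimate holds was counted on some computed cases of the class; for further cases it may hold less often.

With the geometries unchanged, a better level, ωB97M-V/def2-TZVP, gives this step an electronic barrier of 65.6 kcal/mol.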